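Which groups sit at the reacting atoms? The reaction as drawn is `[CH3:5][OH:6].COC[C:4](c1cccc(Cl)c1)=[O:2]>>[CH2:5]=[O:6].COC[C@H:4](c1cccc(Cl)c1)[OH:2]`. In the ketone `COC[C:4](=[O:2])c1cccc(Cl)c1`, the carbonyl carbon C4 bears O2 by a double bond and two carbon groups: a methoxymethyl group, whose methylene carbon carries the ether oxygen, and a phenyl ring with a chlorine at its meta position. In methanol, `[CH3:5][OH:6]`, C5 bears three hydrogens, H5 among them, and O6 bears the single hydrogen H6.

The step drawn here, read from left to right, is an uncatalysed transfer of two hydrogens from an alcohol to a carbonyl group.

Where does each hydrogen go? H5 passes from C5 to C4: the H5-C5 bond breaks and the new H5-C4 bond forms. H6 passes from O6 to O2: the O6-H6 bond breaks and the new H6-O2 bond forms. The other two hydrogens on C5 stay in place.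

What becomes of the two carbon-oxygen bonds? C5-O6 rises to a double bond, and C4-O2 drops to a single bond. The bonds to the methoxymethyl group and to the ring keep their places on C4, and the chlorine keeps its place on the ring.

What is new in the products? Methanol has become formaldehyde, `[CH2:5]=[O:6]`, in which C5 bears two hydrogens and a double bond to O6. The ketone has become the secondary alcohol `COC[C@@H:4]([OH:2])c1cccc(Cl)c1`, in which C4 now bears the former H5 and a hydroxyl group made of O2 and the former H6. C4 is drawn there as a stereocentre with one defined configuration.

Both barriers are electronic energies in the gas phase, counted from the separated molecules, on geometries from B3LYP-D3(BJ)/def2-SVP.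

From B3LYP-D3(BJ)/def2-SVP to ωB97M-V/def2-TZVP this step's barrier goes from 22.1 kcal/mol to 30.8 kcal/mol: by +8.7 kcal/mol.

That move has a median of +9.0 kcal/mol in its class (51 steps computed alike) and runs from +8.6 kcal/mol to +10.0 kcal/mol in eight of ten: this step lies inside that span.

The barrier at B3LYP-D3(BJ)/def2-SVP with the class's median added came within 1.0 kcal/mol of the barrier at ωB97M-V/def2-TZVP in eight of ten or more of these steps: allow for as much on a next step of the class.

On this step itself 22.1 kcal/mol with the median added gives 31.1 kcal/mol, 0.3 kcal/mol from the 30.8 kcal/mol at ωB97M-V/def2-TZVP: within that allowance; without the median added the miss is 8.7 kcal/mol; this step is itself among the 51 steps counted.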